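`C[C:5](=[S:3])[O:8][c:4]1ccccc1C1CCC1>>C[C:5]([S:3][c:4]1ccccc1C1CCC1)=[O:8]`

`C[C:5](=[S:3])[O:8][c:4]1ccccc1Oc1ccccc1>>C[C:5]([S:3][c:4]1ccccc1Oc1ccccc1)=[O:8]`

The two reactions shown share their class: either one, taken from left to right as drawn, is a 1,3 shift of an aryl group from oxygen to sulfur in O-aryl thiono compounds.

One group separates the two structures: where the cyclobutyl member carries a cyclobutyl ring on its benzene ring, the phenoxy member carries a phenoxy group. On the left-hand side of each reaction stands the thiono compound, in which the benzene ring is held through oxygen O8 to C5, and C5 bears the methyl group and the sulfur S3. On the right-hand side stands an isomer of it, in which the benzene ring is held through S3 to C5, and C5 bears O8. The right-hand side has one new bond to the ring, C4-S3, and the bond C4-O8 is gone. Between the same atoms, O8-C5 rises to a double bond, and C5-S3 drops to a single bond. These changes are the same in both members.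

The changed group stands on the ring carbon next to C4, on both sides of each reaction. It is on none of the atoms whose bonds change, but directly beside one of them. Its neighbour C4 carries O8 on the left-hand side and S3 on the right-hand side. In the cyclobutyl member, a carbon of the four-membered ring is the atom bonded to the benzene ring. In the phenoxy member, that atom is an oxygen, and this oxygen carries a second benzene ring.

Both reaction energies are defined alike: the difference between the reactant and the product, each at its lowest located minimum, with the left-hand side subtracted; what is compared throughout is the electronic reaction energy in the gas phase; structures are not part of the comparison: reactants and products are those optimised at B3LYP-D3(BJ)/def2-SVP for both levels; lower means more negative or less positive, and a lower member is named only where the two differ by more than 1.0 kcal/mol.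

The cyclobutyl member's reaction energy at B3LYP-D3(BJ)/def2-SVP amounts to -10.1 kcal/mol, the phenoxy member's to -11.9 kcal/mol, so that the phenoxy member lies 1.8 kcal/mol lower.

The cyclobutyl member has a reaction energy of -12.5 kcal/mol at B3LYP-D3(BJ)/def2-TZVP, the phenoxy member one of -14.4 kcal/mol; the two differ by 1.9 kcal/mol, with the phenoxy member the lower.

The difference, the phenoxy member's reaction energy less the cyclobutyl member's, is what a formal exchange would cost or give: the phenoxy member's reaction forwards together with the cyclobutyl member's backwards.

The cyclobutyl member's reaction energy shifts by -2.4 kcal/mol between B3LYP-D3(BJ)/def2-SVP and B3LYP-D3(BJ)/def2-TZVP; the phenoxy member's shifts by -2.5 kcal/mol; the difference between the two changes by 0.1 kcal/mol, from -1.8 kcal/mol to -1.9 kcal/mol.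

The count for this class covers 160 pairs built from 145 reactions: the median sizes are 2.4 kcal/mol for the shift of a reaction energy and 0.1 kcal/mol for the change of a difference; in eight pairs out of ten the change stays at 0.4 kcal/mol or less; a lower member is named at B3LYP-D3(BJ)/def2-SVP in 60 pairs; at B3LYP-D3(BJ)/def2-TZVP that member stays lower in 51, gives way in none, and the call is too close in 9; the pairs counted for the class include this pair.

If a pair is a new one of this class, take the difference at B3LYP-D3(BJ)/def2-TZVP to be its value at B3LYP-D3(BJ)/def2-SVP: within 0.4 kcal/mol of that value eight times out of ten; the lower member stays the lower in 51 of 60 pairs that can be ranked; single reaction energies are shifted at least twice as much, 2.4 kcal/mol against 0.1 kcal/mol in the median; what is measured is the change of level, not the error of either level.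

This pair's own difference changes by 0.1 kcal/mol between the two settings, within the rule's 0.4 kcal/mol; the ranking is the same both times: the phenoxy member lies lower at B3LYP-D3(BJ)/def2-SVP and at B3LYP-D3(BJ)/def2-TZVP.

How often such an estimate holds was counted on some computed cases of the class; for further cases it may hold less often.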